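How high is the barrier of the step between the substrate and the furan, and how long are its two forming bonds at the saddle point?

The reaction as drawn is `O=S(=O)(C)/[CH:3]=[CH:4]/C1=C(N2C(=O)[C@H]([C@H]2SC1)NC(=O)Cc1cccs1)C(O)=O.o1[cH:5][cH:7][cH:1][cH:9]1>>O=S(C)([C@@H:3]1[C@@H:5]2O[C@H:9]([C@H:4]1C1=C(C(=O)O)N3[C@@H]([C@@H](C3=O)NC(=O)Cc3sccc3)SC1)[CH:1]=[CH:7]2)=O`. In the substrate `C(c1sccc1)C(=O)N[C@H]1[C@H]2SCC(=C(N2C1=O)C(=O)O)/[CH:4]=[CH:3]/S(=O)(=O)C`, C3 and C4 are joined by a double bond. C3 bears a methylsulfonyl group, and C4 bears a carbon of a ring system. That ring system is a six-membered ring holding sulfur and nitrogen, fused to a four-membered ring, and it carries a carboxylic acid. The furan `o1[cH:5][cH:7][cH:1][cH:9]1` is a five-membered ring of four carbons and one oxygen. Its oxygen is bonded to C9 and C5, and C1 and C7 complete the ring. In the product `c1ccsc1CC(N[C@@H]1C(=O)N2C(C(O)=O)=C(CS[C@@H]21)[C@H:4]1[C@@H:3]([C@H:5]2[CH:7]=[CH:1][C@@H:9]1O2)S(C)(=O)=O)=O`, C4 is bonded to C9 and C3 is bonded to C5, while the oxygen bridges C9 and C5. Two bonds form, C4-C9 and C3-C5. C3-C4 turns into a single bond, and C1-C7 becomes double.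

As drawn, the step is a Diels-Alder reaction.

The forecaster had the structures, the bonds that change, the method and what was asked, but no number. The forecaster reasoned that the furan would be a poor diene because it would sacrifice the stabilization of its ring. It argued that the sulfonyl group would activate the alkene, though less than a carbonyl group would. It also judged that the trans, disubstituted alkene would pay a cost at both carbons. The forecaster concluded that these points would fix one figure for the barrier.

For the geometry, the forecaster reasoned that the sulfonyl group would polarize the alkene and make C4 its more electrophilic carbon. It expected stronger bonding at C4-C9 than at C3-C5. It also expected the sulfonyl group on C3 to hold the furan back from that end. The forecaster argued that the pull of the carboxyl-bearing ring would make C3 somewhat electrophilic too. It expected C4-C9 to be the shorter of the two bonds at the saddle point and C3-C5 the longer.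

A neural network potential named OrbMol v2 yielded both geometries and energies. The potential was built to copy ωB97M-V/def2-TZVPD. Geometries and energies both carry a correction from a small network taught on similar steps at the potential's target DFT level. The energies that come next use the setting: gas-phase electronic energy, with barriers counted from the complex of both partners.

The computation gives an activation barrier of 19.9 kcal/mol. The blind forecast of 23.0 kcal/mol for the barrier lies 3.1 kcal/mol over the calculated value. This step has a reaction energy of -6.0 kcal/mol from start to end of the path. The barrier counts from one conformer and arrangement of the partners, and a lower one may exist.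

Now the bonds themselves. The charges and the Wiberg bond orders are those of GFN2-xTB. For the two forming bonds, the calculation shows a bond order of 0.19 for C4-C9 at the saddle point and a bond order of 0.50 for C3-C5. The forecast of stronger bonding at C4-C9 than at C3-C5 does not hold. The old alkene bond shows a bond order of 1.36 for C3-C4, and the furan ring shows a bond order of 1.36 for C9-C1. That ring also shows a bond order of 1.54 for C1-C7 and a bond order of 1.24 for C7-C5.

For comparison, the two new bonds stand at a C4-C9 distance of 1.58 Å at the product end and a C3-C5 distance of 1.56 Å at the product end. The lengths at the transition state answer the last part of the question. The computed structure shows a C4-C9 separation of 2.45 Å at the transition state. The forecast of 2.12 Å for C4-C9 is 0.33 Å shorter than the calculated value. The other new bond has C3-C5 at 1.91 Å in the transition structure. The guess of 2.33 Å for C3-C5 is 0.42 Å longer than the calculated value. The sulfonyl group on the alkene lies away from the diene (exo), and the other approach is not told here.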